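The bonds to be made and broken in this step are named by the labels on `O=[C:6]1C[CH:4]([OH:1])[CH2:2]1>>O=[C:6](C[CH:4]=[CH2:2])[OH:1]`. The steps of one class all share one pattern of changing bonds between the same elements; in this step a carbon-oxygen bond forms, a carbon-carbon bond breaks, a carbon-oxygen bond breaks and a carbon-carbon single bond becomes a double bond; the members are steps that start from one molecule, taken from two public data sets and computed anew. For the class it counts which bonds change and which of them share an atom, nothing else in the molecule; no member has more than 10 non-hydrogen atoms. O1-C6 forms, C6-C2 breaks, O1-C4 breaks and C4-C2 rises to a double bond. The reactant is a cyclobutanone: its four-membered carbon ring holds the carbonyl carbon C6, the methylene carbon C2, the ring carbon C4 and one unlabelled methylene carbon. C6 is bonded to C2 and to the unlabelled methylene carbon, and C4 is bonded to the same two carbons, so C4 stands across the ring from C6. C4 bears the hydroxyl group, whose oxygen is O1, and one hydrogen. At the saddle point the reacting atoms O1, C6, C2 and C4 form a ring of four atoms. The product is an open-chain carboxylic acid: C6 now bears O1 as the hydroxyl oxygen of the acid group beside its carbonyl oxygen, and the new double bond joins C4, which bears one hydrogen, to the terminal methylene carbon C2. One level throughout, B3LYP-D3(BJ)/def2-SVP, gas phase, geometries and harmonic frequencies included; in this class one molecule passes through the saddle point; each barrier is taken from the minimum at the reactant end of the path. A barrier with zero-point energy is the electronic barrier plus the change in the energy that vibrations retain at absolute zero. The electronic barrier of this step, 69.2 kcal/mol, becomes 67.5 kcal/mol with zero-point energy: the correction amounts to -1.7 kcal/mol. 325 steps counted for the class: a median correction of -3.1 kcal/mol, four in five between -4.3 kcal/mol and -2.0 kcal/mol; this step's correction lies over that range. With only the electronic barrier of a further step in hand: take off 3.1 kcal/mol, keep 1.2 kcal/mol as margin; at least four of five counted steps lay inside. For this step the median correction gives 66.1 kcal/mol, the computed barrier 67.5 kcal/mol: a gap of 1.4 kcal/mol, outside the margin.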